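On the ketene `O=[C:4]=[CH:2]Br`, C2 carries a bromine atom and one hydrogen, and a double bond joins it to C4. C4 carries no hydrogen, and its second double bond goes to an oxygen atom that stands outside the labelled changes. The bromine therefore sits directly on one reacting carbon, and the ketene oxygen sits directly on the other.

On the aldehyde `CC(C)[CH:3]=[O:5]`, C3 carries one hydrogen and an isopropyl group, and a double bond joins it to O5. The isopropyl group is attached through its branching carbon, which holds two methyl groups. O5 has no other substituent.

What becomes of the two molecules? The whole step is `O=[C:4]=[CH:2]Br.CC(C)[CH:3]=[O:5]>>CC(C)[C@@H:3]1[C@@H:2](Br)[C:4](=O)[O:5]1`.

The step drawn here, read from left to right, is a [2+2] cycloaddition of a ketene with a carbonyl compound to a beta-lactone.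

Which new connections are made? C2-C3 forms, and it joins the bromine-bearing carbon of the ketene to the aldehyde carbon. C4-O5 forms, and it joins the central carbon of the ketene to the aldehyde oxygen. Each molecule thus uses both ends of one double bond, and those two new bonds are the only ones that appear.

What happens to the old double bonds? C2-C4 drops to a single bond, and C3-O5 drops to a single bond. The double bond between C4 and its outer oxygen is drawn unchanged on both sides.

What does the product look like? The product `CC(C)[C@@H:3]1[C@@H:2](Br)[C:4](=O)[O:5]1` contains a four-membered ring. Going round it from C3, one meets C2, then C4, then O5, and then C3 again.

Where have the substituents ended up? C3 still bears its hydrogen and the isopropyl group, and C2 still bears its hydrogen and the bromine atom. These two carbons are now direct neighbours, so the bromine and the isopropyl group stand on adjacent ring atoms. C4 bears the outer oxygen as a carbonyl group, and O5 links C4 to C3. Both C2 and C3 are drawn as stereocentres with a defined configuration.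

How far a bond has come means the share that it has made of its change in Wiberg bond order between the path's two ends; energies are electronic, at B3LYP-D3(BJ)/def2-SVP, in the gas phase, counted from the complex of the two partners. 20.4 kcal/mol is the barrier, -30.3 kcal/mol the reaction energy. The saddle point has C2-C3 at 2.39 Å (bond order 0.27) and C4-O5 at 1.72 Å (bond order 0.49).

On the mean the two forming bonds have come 36% of their way at the saddle point; the 342 steps of its class computed alike show a median of 34%, eight of ten between 29% and 41%: this step lies inside that span. Halved at the median of their reaction energies, -30.7 kcal/mol, these steps show a median of 32% at the saddle points of the more downhill half and of 36% in the other half: 4 points apart, the more downhill half the less far along, but step by step the tie is weak (a correlation of +0.33 between reaction energy and progress; under +0.50): in this class the two halves do not part clearly; this step is of the less downhill half. Three classes, computed alike and ordered by their median reaction energies, each with that median and, behind it, the median of how far the bonds have come at its saddle points: 45 steps of the kind an addition of a singlet carbene to an alkyne (a cyclopropene forms): -66.8 kcal/mol, 26%; this step's own class, 342 steps: -30.7 kcal/mol, 34%; 382 steps of the kind an azide-tetrazole ring closure: +0.9 kcal/mol, 36%. Eight of ten or more of the steps of this step's class keep within 7 points of its median; allow for as much on a next step of the class. At the more reliable ωB97M-V/def2-TZVP the median reaction energy for the azide-tetrazole ring closure would be about -5 kcal/mol in place of +0.9 kcal/mol, so over half of the steps counted for it are downhill, not uphill.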